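`CC(=O)[C@H:2]1[CH:6]=[CH:3][CH2:4][S@:9](=O)[O:8]1`

C2 carries an acetyl group and the ring oxygen O8 in the step `CC(=O)[C@H:2]1[CH:6]=[CH:3][CH2:4][S@:9](=O)[O:8]1>>CC(=O)/[CH:2]=[CH:6]\[CH:3]=[CH2:4].O=[S:9]=[O:8]`. The step drawn here, read from left to right, is a retro-hetero-Diels-Alder loss of sulfur dioxide from a sultine to a diene. The reactant holds a ring of six atoms: C2, C6, C3, C4, S9 and O8. C2 bears one hydrogen besides the acetyl group, and it is joined to C6, which is doubly bonded to C3. C4 is a methylene group lying between C3 and S9. S9 stands between C4 and O8 and carries a second oxygen through a double bond. C2 and S9 are both drawn as stereocentres. The product side has two separate molecules. One is an open chain running C2, C6, C3, C4, with the acetyl group on C2 and a methylene end at C4. The other is sulfur dioxide, built from S9, O8 and the second oxygen. The ring comes apart at two places: C4-S9 breaks and C2-O8 breaks. C2-C6 rises to a double bond, drawn cis, with the acetyl group and C3 on the same side of it. C3-C4 rises to a double bond as well. C3-C6 drops to a single bond. O8-S9 rises to a double bond. The geometries come from B3LYP-D3(BJ)/def2-SVP and stay the same at both levels; by reaction energy is meant the difference between the separate, relaxed molecules of the two sides; all energies are electronic energies in the gas phase. For this step the calculation gives a reaction energy of 10.3 kcal/mol at M06-2X/def2-TZVP and of 8.1 kcal/mol at ωB97M-V/def2-TZVP; that is a shift of -2.2 kcal/mol. Among the 326 steps counted for this class, shifts run from -2.5 kcal/mol to -1.1 kcal/mol in eight cases of ten, with a median of -2.0 kcal/mol; this step is among those counted and lies inside that span. With a further step of this class in hand, the reaction energy at ωB97M-V/def2-TZVP is estimated as the one at M06-2X/def2-TZVP less 2.0 kcal/mol; 0.9 kcal/mol is the margin, as far as that span reaches from the median; that margin is on the change of level alone. On this step: 10.3 kcal/mol less 2.0 kcal/mol gives 8.3 kcal/mol; at ωB97M-V/def2-TZVP the calculation gives 8.1 kcal/mol, 0.2 kcal/mol away, inside the margin.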